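What happens in this tetrazole when it gives off dinitrogen, and what barrier does the calculation give for it?

Let us take it patiently, from the drawing. In `C[n:5]1[n:4][n:8][c:2](-c2ccc(C3OCCO3)cc2)[n:6]1>>C[N-:5][N+:6]#[C:2]c1ccc(C2OCCO2)cc1.[N:4]#[N:8]` a methyl group sits on N5 and an aryl group sits on C2, and these are the two substituents on the ring. The step drawn here, read from left to right, is a loss of dinitrogen from a 2,5-disubstituted tetrazole to a nitrile imine.

The tetrazole is a five-membered ring of four nitrogens and one carbon. Walk round it and you meet N5, N4, N8, C2 and N6, and then N5 again. So N5, which carries the methyl group, has N4 and N6 as its ring neighbours, and C2, which carries the aryl group, has N8 and N6 as its ring neighbours. N6 lies between the two substituted ring atoms and bears no group of its own; N4 and N8 are adjacent and bear none either. The aryl group is a benzene ring joined to C2 by one of its carbons. At the para position this benzene ring carries a dioxolane ring, a five-membered ring with two oxygens, attached through the carbon that lies between those oxygens. Neither of these two rings takes part in the bond changes as drawn.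

Now the changes. Two bonds break: C2-N8 and N5-N4. These two breaks free N4 and N8 from the ring, and they leave as dinitrogen, in which N4-N8 is a triple bond. What remains is an open chain of N5, N6 and C2. In it C2-N6 is drawn as a triple bond, C2 bears the aryl group, N6 carries a formal positive charge, and N5 bears the methyl group and a formal negative charge. The reactant as drawn carries no formal charges.

The geometries come from B3LYP-D3(BJ)/def2-SVP; the barriers, electronic energies in the gas phase, count from the reactant at its lowest located minimum.

From B3LYP/def2-SVP to B3LYP-D3(BJ)/def2-SVP this step's barrier goes from 44.1 kcal/mol to 44.0 kcal/mol: by -0.1 kcal/mol.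

Of its class 125 steps are computed alike: for them that move has a median of 0.0 kcal/mol, and eight of ten lie between -0.5 kcal/mol and +0.2 kcal/mol: this step lies inside that span.

Between B3LYP/def2-SVP and B3LYP-D3(BJ)/def2-SVP the class's median move is small, 0.0 kcal/mol: on a next step of this class computed alike it is the allowance that counts: 0.5 kcal/mol around the barrier at B3LYP/def2-SVP with the median added, as in eight of ten or more of these steps.

On this step itself 44.1 kcal/mol with the median added gives 44.1 kcal/mol, 0.1 kcal/mol from the 44.0 kcal/mol at B3LYP-D3(BJ)/def2-SVP: within that allowance.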